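Question: for the step `CCC(=O)[C:8]#[N+:6][S-:3].Clc1cccc([C:5]#[N:9])c1>>CCC(=O)[c:8]1[n:6][s:3][c:5](-c2cccc(Cl)c2)[n:9]1`, where on the path does the transition state lie, and how high is the barrier?

Two bonds have to be made, C8-N9 and S3-C5, and no bond is drawn as broken. The step drawn here, read from left to right, is a 1,3-dipolar cycloaddition of a nitrile sulfide to a cyano group.

The nitrile sulfide carries the atoms C8, N6 and S3 in a row: C8 and N6 share a triple bond, N6 bears the formal positive charge and S3 the formal negative charge. The acyl group with its carbonyl stands on C8. The cyano compound has C5 and N9 joined by a triple bond; C5 is attached to the benzene ring, which carries chlorine in the meta position, and N9 is the terminal atom. The new bonds link the carbon end of the nitrile sulfide, C8, to the nitrogen N9, and its sulfur end, S3, to the carbon C5. Read around the ring of the product, the atoms run C8, N6, S3, C5, N9 and back to C8. C8-N6 and N9-C5, drawn as triple bonds in the partners, stand as ring bonds there. Two things remain open: where the transition state lies and how high it stands.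

Unless the sentence names something else, read every energy as electronic energy at B3LYP-D3(BJ)/def2-SVP in the gas phase and every barrier as measured from the complex of the two partners. Bond orders are Wiberg bond orders in the IAO basis.

The distances to watch on the way are C8-N9 and S3-C5. Once 26% of the stretch of the path in which the bonds change lies behind, the electronic energy at B3LYP-D3(BJ)/def2-SVP in the gas phase has come to 12.0 kcal/mol above the complex of the two partners; C8-N9 measures 2.13 Å (bond order 0.23), S3-C5 measures 2.75 Å (0.18).

Where does the transition state lie? The transition state is reached at 32% of the stretch of the path in which the bonds change.

How high does the path climb there? In the calculation the climb amounts to a 12.3 kcal/mol barrier at B3LYP-D3(BJ)/def2-SVP in the gas phase, in electronic energy, above the complex of the two partners. Beside it stands a 14.9 kcal/mol barrier at ωB97M-V/def2-TZVP//B3LYP-D3(BJ)/def2-SVP in the gas phase, in electronic energy, above the complex of the two partners.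

Is this transition state early or late? Early or late is judged here by the bond orders: on average the two forming bonds have come 22% of their way at the transition state (early under 40%, late over 60%), which makes it early; the place on the way, in per cent of the stretch, is a second measure. The path has a single stage.

The atoms to look at next are again C8, N9, S3 and C5. Once 76% of the stretch of the path in which the bonds change lies behind, the electronic energy at B3LYP-D3(BJ)/def2-SVP in the gas phase has come to 17.8 kcal/mol below the complex of the two partners; C8-N9 measures 1.44 Å (bond order 1.09), S3-C5 measures 2.19 Å (0.80).

The point at 76% of that stretch is not the path's end: its energy stands 26.5 kcal/mol above the minimum at the product end of the path. For the whole step, the calculation gives a reaction energy of -44.3 kcal/mol at B3LYP-D3(BJ)/def2-SVP in the gas phase, in electronic energy, between the minima at the two ends of the path.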